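We start from the bonds that have to change in `C/[CH:4]=[CH:2]/[CH-:3][N+:9](c1ccc([N+](=O)[O-])cc1)=[CH2:6]>>C[C@@H:4]1[CH2:6][N:9](c2ccc([N+](=O)[O-])cc2)[CH:3]=[CH:2]1`. C6-C4 forms, and it is the one new bond on the board. N9-C6 drops to a single bond, C2-C4 drops to a single bond, and C3-C2 rises to a double bond. In the drawing, no bond breaks outright.

The step drawn here, read from left to right, is a 1,5-electrocyclisation of a C-vinyl azomethine ylide.

Now we look at what sits on the reacting atoms. C6 is a bare methylene end, C4 carries a methyl group, and N9 carries a para-nitrophenyl ring. The product is a five-membered ring that holds the nitrogen.

What do we have to settle? We want to know how close the two ends of the new bond stand at the saddle point, and how high the climb to it is.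

Let us take the distance. The optimised saddle point has a C6-C4 distance of 2.54 Å at the transition state, and we write a C6-C4 distance of 1.56 Å at the product end of the path next to it.

We also need a measure of bonding: bond orders are Wiberg bond orders in the IAO basis and charges are IAO charges, at B3LYP-D3(BJ)/def2-SVP. How far has the new bond come? C6-C4 has made 29% of its change in bond order at the transition state, and the calculation has a bond order of 0.41 for C6-C4.

What about the bonds that change their order? At this geometry we find a bond order of 1.23 for N9-C6, a bond order of 1.43 for C2-C4 and a bond order of 1.49 for C3-C2.

How do the charges on the two ends of the new bond compare between reactant and saddle point? We set a charge of -0.35 e on C6 at the reactant end of the path beside a charge of -0.31 e on C6 at the transition state. Likewise we set a charge of -0.17 e on C4 at the reactant end of the path beside a charge of -0.14 e on C4 at the transition state.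

Where does the saddle point lie between the two ends of the path? The saddle point is early, and along the path the bonds change in one stage.

Now for the height of the climb. Unless something else is named, barriers are counted from the minimum at the reactant end of the path and given in electronic energy, in the gas phase, at PBE0-D3(BJ)/def2-SVP//B3LYP-D3(BJ)/def2-SVP. The ring closure faces a barrier that comes to 6.7 kcal/mol in electronic energy above the minimum at the reactant end of the path at PBE0-D3(BJ)/def2-SVP//B3LYP-D3(BJ)/def2-SVP in the gas phase.

Does a continuum medium move that climb? At B3LYP-D3(BJ)/def2-SVP, in electronic energy, the SMD (solvation model based on density) continuum model of acetonitrile in place of the gas phase moves the barrier, counted from the reactant at its lowest located minimum, by 0.3 kcal/mol: the two values count as about the same.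

And where does the step end? The ring closes with a -52.8 kcal/mol reaction energy in electronic energy between the minima at the two ends of the path at PBE0-D3(BJ)/def2-SVP//B3LYP-D3(BJ)/def2-SVP in the gas phase.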